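`C[C@H:1]1[C:6](c2ccc(Br)cc2)=[CH:9][CH2:2][S:5]1(=O)=O`

Two bonds have to break, C1-S5 and C2-S5, and both run to the same sulfur atom: `C[C@H:1]1[C:6](c2ccc(Br)cc2)=[CH:9][CH2:2][S:5]1(=O)=O>>C/[CH:1]=[C:6](\c1ccc(Br)cc1)[CH:9]=[CH2:2].O=[S:5]=O`. The starting material is a five-membered ring that holds a sulfur bearing two oxygens. S5 is bonded to C1, which carries a methyl group and a hydrogen, and to C2, a methylene. C6 carries the bromophenyl group, and C6-C9 is the double bond of the ring. On the way to the diene, C1-C6 rises to a double bond, C9-C2 rises to a double bond, and C6-C9 drops to a single bond. The four carbons C1, C6, C9 and C2 stay bonded in a row and become the backbone of the diene. C1 is a stereocentre in the drawing of the ring, and in the diene it is an alkene carbon with its geometry drawn. As drawn, from left to right, this step is a cheletropic loss of sulfur dioxide from a 3-sulfolene to a diene.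

The saddle point and the minima on both sides were optimised at B3LYP-D3(BJ)/def2-SVP in gas phase, and every other level here is a single point on those geometries. How high is the barrier to losing the sulfur dioxide? How far does that number shift at M06-2X/6-31G(d) and at ωB97X-D/def2-SVP? And how do the two sides of the equation compare in energy at each level?

Barriers are counted from the reactant at its lowest located minimum; unless something else is named they are given in electronic energy, in the gas phase, at B3LYP-D3(BJ)/def2-SVP. Start with the dispersion term. At B3LYP-D3(BJ)/def2-SVP, in electronic energy, the D3(BJ) dispersion term moves the barrier, counted from the reactant at its lowest located minimum, by 0.4 kcal/mol, which counts as about the same. Now the same structures at the other two levels. Going from B3LYP-D3(BJ)/def2-SVP to M06-2X/6-31G(d)//B3LYP-D3(BJ)/def2-SVP, in electronic energy in the gas phase, raises the barrier, counted from the reactant at its lowest located minimum, by 9.5 kcal/mol. The remaining single point has a shift of its own. Going from B3LYP-D3(BJ)/def2-SVP to ωB97X-D/def2-SVP//B3LYP-D3(BJ)/def2-SVP, in electronic energy in the gas phase, raises the barrier, counted from the reactant at its lowest located minimum, by 7.9 kcal/mol.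

Now the barriers themselves, for pulling the sulfur away from the ring. The calculation gives this saddle point a 20.2 kcal/mol barrier in electronic energy above the reactant at its lowest located minimum at B3LYP-D3(BJ)/def2-SVP in the gas phase. Beside it stands a 20.6 kcal/mol barrier in electronic energy above the reactant at its lowest located minimum at B3LYP/def2-SVP//B3LYP-D3(BJ)/def2-SVP in the gas phase. Next comes a 29.7 kcal/mol barrier in electronic energy above the reactant at its lowest located minimum at M06-2X/6-31G(d)//B3LYP-D3(BJ)/def2-SVP in the gas phase. Last comes a 28.1 kcal/mol barrier in electronic energy above the reactant at its lowest located minimum at ωB97X-D/def2-SVP//B3LYP-D3(BJ)/def2-SVP in the gas phase.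

Now the two ends of the step, with the ring on one side and the diene and sulfur dioxide on the other. For this change the computed figure is a 10.5 kcal/mol reaction energy in electronic energy between the separate, relaxed molecules of the two sides at B3LYP-D3(BJ)/def2-SVP in the gas phase. Beside it stands a 3.1 kcal/mol reaction energy in electronic energy between the separate, relaxed molecules of the two sides at B3LYP/def2-SVP//B3LYP-D3(BJ)/def2-SVP in the gas phase. Next comes a 17.5 kcal/mol reaction energy in electronic energy between the separate, relaxed molecules of the two sides at M06-2X/6-31G(d)//B3LYP-D3(BJ)/def2-SVP in the gas phase. Last comes a 14.0 kcal/mol reaction energy in electronic energy between the separate, relaxed molecules of the two sides at ωB97X-D/def2-SVP//B3LYP-D3(BJ)/def2-SVP in the gas phase.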